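`COC(=O)[CH:5]=[N+:2]=[N-:9].CCO[C:8]#[CH:6]`

The diazo carbon C5 in `COC(=O)[CH:5]=[N+:2]=[N-:9].CCO[C:8]#[CH:6]>>CCO[C:8]1=[CH:6][C@@H:5](C(=O)OC)[N:2]=[N:9]1` carries one hydrogen and a methyl ester group, whose carbonyl carbon is bonded directly to C5. C5 is joined by a double bond to N2, which bears a formal positive charge, and N2 is joined to the terminal nitrogen N9, which bears a formal negative charge. C5 and N9 stand at the two ends of this three-atom diazo unit, and the molecule is methyl diazoacetate. Its partner is ethoxyacetylene, whose triple bond joins C8 and C6. C8 carries the ethoxy group through the ether oxygen, and C6 carries one hydrogen. Two bonds form as the diazo unit adds across the triple bond: C5 bonds to C6 in the new bond C5-C6, and N9 bonds to C8 in the new bond N9-C8. In the same step the C6-C8 triple bond becomes a double bond, and C5-N2 drops to a single bond. The product is a neutral ring of five atoms. In it C5 has four single bonds and is a stereocentre, and the formal charges on N2 and N9 are gone.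

Of this reaction's class 48 reactions are computed by us and summarised on a card (the numbers of one class's reactions, counted together); each is, as drawn, a 1,3-dipolar cycloaddition of a diazo compound to an alkyne; all of them pair a diazo compound with a terminal alkyne; for each the path counted is the one that bonds the substituted carbon of the alkyne to the nitrogen end of the dipole. The card's members are told apart by the group on the diazo carbon and the group on the triple bond; no other drawn feature differs among them. A barrier counts from the separated molecules; all energies are electronic, at ωB97M-V/def2-TZVP//B3LYP-D3(BJ)/def2-SVP in the gas phase. Eight of ten barriers of the card lie between 11.1 kcal/mol and 18.4 kcal/mol; the median is 15.1 kcal/mol. Estimating each member by the median of all the others gives a mean absolute error of 2.2 kcal/mol, and 44% of the members come out within two kcal/mol. For this reaction, left out of the count, the card says 15.1 kcal/mol. The calculation on this reaction itself puts the barrier at 20.3 kcal/mol. Against the card's middle eight tenths this barrier lies over the span's upper end. The estimate missed by 5.2 kcal/mol, too low; that is larger than the card's mean error of 2.2 kcal/mol. At the saddle point, for C5-C6 eight of ten of the card's reactions have 2.15 Å to 2.25 Å, the card estimates 2.21 Å, and the calculation gives 2.21 Å; for N9-C8 eight of ten of the card's reactions have 2.30 Å to 2.54 Å, the card estimates 2.39 Å, and the calculation gives 2.38 Å.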